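`FC(F)[C:1](/[CH:5]=[CH:9]/CCCC[CH:2]=[CH2:3])=[CH2:8]`

On C1 sits a difluoromethyl group, and C1 is an internal carbon of the conjugated unit that runs from C8 through C1 and C5 to C9. C8 is a methylene end. C9 carries a chain of four methylene groups, and this chain ends at C2. C2 and C3 make up a terminal alkene, with C3 as its methylene end. The reaction as drawn is `FC(F)[C:1](/[CH:5]=[CH:9]/CCCC[CH:2]=[CH2:3])=[CH2:8]>>FC(F)[C:1]1=[CH:5][C@H:9]2CCCC[C@@H:2]2[CH2:3][CH2:8]1`. As drawn, from left to right, this step is an intramolecular Diels-Alder reaction. Two bonds form, C9-C2 and C8-C3. C5-C1 rises to a double bond, while C9-C5, C1-C8 and C2-C3 each drop to a single bond. The product has two fused six-membered rings, and the ring fusion at the saddle point is trans.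

The forecaster reasoned that neither partner was strongly activated. It thought the difluoromethyl group too weakly electron-withdrawing to polarize the interaction. The tether should hold the two partners close and pay part of the entropic cost in advance. Reaching the trans geometry should also exact a price. The forecaster concluded that the intramolecular setup should lower the barrier only somewhat. The tether should also pull C9 and C2 toward each other, so C9-C2 should change before C8-C3. The forecaster pictured a central transition state, midway between reactant and product. Both bonds were expected to form in a single stage, with no intermediate or shoulder.

Two conventions come next: energies are given in electronic energy at B3LYP-D3(BJ)/def2-SVP in the gas phase and a barrier is counted from the minimum at the reactant end of the path, unless something else is named. Likewise, bond orders are Wiberg bond orders in the IAO basis.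

Where does the transition state lie? The transition state comes at 42% of the stretch of the path in which the bonds change. The blind forecast that the transition state would be central does not hold: judged by how far the bond changes have come at the transition state, 32% on average (under 40% early, over 60% late), the transition state is early; the per cent of the stretch says where it lies on the way, which is another measure.

How high is the barrier? The calculation gives a barrier of 21.4 kcal/mol in electronic energy above the minimum at the reactant end of the path at ωB97M-V/def2-TZVP//B3LYP-D3(BJ)/def2-SVP in the gas phase. Beside it stands a barrier of 16.0 kcal/mol in electronic energy above the minimum at the reactant end of the path at B3LYP-D3(BJ)/def2-SVP in the gas phase. The blind forecast of 26.0 kcal/mol for the barrier in electronic energy above the minimum at the reactant end of the path at B3LYP-D3(BJ)/def2-SVP in the gas phase came out 10.0 kcal/mol too high.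

The bonds to look at now are C9-C2 and C8-C3. 49% of the way along the stretch of the path in which the bonds change, the electronic energy at B3LYP-D3(BJ)/def2-SVP in the gas phase lies 15.2 kcal/mol above the minimum at the reactant end of the path; C9-C2 measures 2.29 Å (bond order 0.38), C8-C3 measures 2.15 Å (0.47).

Do these two bonds change together or one after the other? C9-C2 reaches half of its change at 56% of the stretch of the path in which the bonds change, and C8-C3 reaches half of its change at 50% of that stretch. The blind forecast that C9-C2 would change before C8-C3 along the path has the numbers leaning against it: they put C8-C3 ahead, though not by enough on every measure for a firm call.

Now the course of the path as a whole. The forecast that the path would run in one stage holds: along the path the bonds change in one stage.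

Then C9-C2 and C8-C3 come up again. 97% of the way along the stretch of the path in which the bonds change, the electronic energy at B3LYP-D3(BJ)/def2-SVP in the gas phase lies 29.2 kcal/mol below the minimum at the reactant end of the path; C9-C2 measures 1.75 Å (bond order 0.90), C8-C3 measures 1.61 Å (0.97). The path goes on beyond the point at 97% of that stretch: the energy there is still 18.4 kcal/mol above the minimum at the product end of the path. The step has a reaction energy that comes to -47.6 kcal/mol in electronic energy between the minima at the two ends of the path at B3LYP-D3(BJ)/def2-SVP in the gas phase.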